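I look at the drawing: `O=[N+]([O-])c1cccc([C:6]#[N+:7][O-:5])c1.C[C:4]1=[CH:2]C1>>C[C@@:4]12C[C@@H:2]1[O:5][N:7]=[C:6]2c1cccc([N+](=O)[O-])c1`. C6 carries the aryl ring with its nitro group and is triple-bonded to N7, and N7 carries O5. In the other partner, C4 carries the methyl group and C2 carries a hydrogen. These two carbons share the double bond of a three-membered ring. Two bonds form: C6-C4 and O5-C2. C4-C2 drops to a single bond, and C6-N7 drops to a double bond. The product has a five-membered ring fused to the three-membered ring.

The step drawn here, read from left to right, is a 1,3-dipolar cycloaddition of a nitrile oxide to an alkene.

What should the barrier be? The forecaster reasoned that making C4 and C2 tetrahedral would release energy stored in the small ring. It reasoned that the alkene would already be distorted toward the saddle point. It thought the nitro group would lower the orbital energies of the nitrile oxide and improve the match with the alkene. It reasoned that the methyl group on C4 would raise this path somewhat. It judged that release from the small ring would make the reaction strongly exothermic.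

Now I need an energy, so I fix my terms. What follows is electronic energy at ωB97M-V/def2-TZVP on geometries from B3LYP-D3(BJ)/def2-SVP in the gas phase wherever nothing else is named, with each barrier counted from the separated molecules.

I start from the bare climb, and the calculation has an 11.4 kcal/mol barrier in electronic energy above the separated molecules at ωB97M-V/def2-TZVP//B3LYP-D3(BJ)/def2-SVP in the gas phase. The blind forecast of 8.0 kcal/mol for the barrier in electronic energy above the separated molecules at ωB97M-V/def2-TZVP//B3LYP-D3(BJ)/def2-SVP in the gas phase was 3.4 kcal/mol too low.

Zero-point energy is the next term, and I write down a 12.1 kcal/mol barrier in electronic energy with zero-point energy above the separated molecules at ωB97M-V/def2-TZVP//B3LYP-D3(BJ)/def2-SVP in the gas phase. Enthalpy comes next, with an 11.7 kcal/mol barrier in enthalpy above the separated molecules at ωB97M-V/def2-TZVP//B3LYP-D3(BJ)/def2-SVP in the gas phase. Then I reach a 24.6 kcal/mol barrier in free energy (harmonic, 1 atm) above the separated molecules at ωB97M-V/def2-TZVP//B3LYP-D3(BJ)/def2-SVP in the gas phase.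

The treatment of low modes after Grimme gives each vibration an entropy between that of a harmonic oscillator and that of a free rotor, closer to the rotor the softer the vibration, while zero-point energy and enthalpy stay harmonic. With that treatment I have a 25.4 kcal/mol barrier in free energy (low modes after Grimme, 1 atm) above the separated molecules at ωB97M-V/def2-TZVP//B3LYP-D3(BJ)/def2-SVP in the gas phase. The standard state is my final choice, and I note a 22.8 kcal/mol barrier in free energy (harmonic, 1 M) above the separated molecules at ωB97M-V/def2-TZVP//B3LYP-D3(BJ)/def2-SVP in the gas phase. The Grimme treatment gives a 23.5 kcal/mol barrier in free energy (low modes after Grimme, 1 M) above the separated molecules at ωB97M-V/def2-TZVP//B3LYP-D3(BJ)/def2-SVP in the gas phase.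

Now I keep the geometries and change the method. On the geometries optimised at B3LYP-D3(BJ)/def2-SVP, the saddle point's and those of the minima on both sides, the barrier in electronic energy above the separated molecules in the gas phase comes to 7.4 kcal/mol at B3LYP-D3(BJ)/def2-SVP, 5.9 kcal/mol at B3LYP-D3(BJ)/6-31G(d), 12.2 kcal/mol at M06-2X/6-311+G(d,p), 9.9 kcal/mol at PBE0-D3(BJ)/def2-TZVP and 11.4 kcal/mol at ωB97M-V/def2-TZVP. I set each against the geometry's own level. Here in electronic energy in the gas phase, the change from B3LYP-D3(BJ)/def2-SVP to B3LYP-D3(BJ)/6-31G(d)//B3LYP-D3(BJ)/def2-SVP lowers the barrier, counted from the separated molecules, by 1.5 kcal/mol. Next, in electronic energy in the gas phase, the change from B3LYP-D3(BJ)/def2-SVP to M06-2X/6-311+G(d,p)//B3LYP-D3(BJ)/def2-SVP raises the barrier, counted from the separated molecules, by 4.8 kcal/mol. Then, in electronic energy in the gas phase, the change from B3LYP-D3(BJ)/def2-SVP to PBE0-D3(BJ)/def2-TZVP//B3LYP-D3(BJ)/def2-SVP raises the barrier, counted from the separated molecules, by 2.5 kcal/mol.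

Solvent comes at the end. Here going from the gas phase to a conductor-like polarizable continuum model of acetonitrile at B3LYP-D3(BJ)/def2-SVP, in electronic energy, raises the barrier, counted from the separated molecules, by 1.4 kcal/mol. With the second model, going from the gas phase to the SMD (solvation model based on density) continuum model of acetonitrile at B3LYP-D3(BJ)/def2-SVP, in electronic energy, raises the barrier, counted from the separated molecules, by 2.2 kcal/mol. Now for toluene: going from the gas phase to a conductor-like polarizable continuum model of toluene at B3LYP-D3(BJ)/def2-SVP, in electronic energy, moves the barrier, counted from the separated molecules, by 0.8 kcal/mol, which counts as about the same. Its second model completes the set: going from the gas phase to the SMD (solvation model based on density) continuum model of toluene at B3LYP-D3(BJ)/def2-SVP, in electronic energy, raises the barrier, counted from the separated molecules, by 2.4 kcal/mol.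

Where does the step lead? I note a -69.4 kcal/mol reaction energy in electronic energy between the minima at the two ends of the path at ωB97M-V/def2-TZVP//B3LYP-D3(BJ)/def2-SVP in the gas phase. I also write down a -60.3 kcal/mol reaction energy in electronic energy between the minima at the two ends of the path at B3LYP-D3(BJ)/def2-SVP in the gas phase. I finish with a -74.5 kcal/mol reaction energy in electronic energy between the separate, relaxed molecules of the two sides at ωB97M-V/def2-TZVP//B3LYP-D3(BJ)/def2-SVP in the gas phase. The blind forecast of -68.0 kcal/mol for the reaction energy in electronic energy between the separate, relaxed molecules of the two sides at ωB97M-V/def2-TZVP//B3LYP-D3(BJ)/def2-SVP in the gas phase was 6.5 kcal/mol too high.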